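The question is what "the barrier" of the step `[CH2:1]=[S+:4][O-:3].C/[CH:2]=[CH:6]\c1cccc(C#N)c1>>C[C@H:2]1[CH2:1][S:4][O:3][C@H:6]1c1cccc(C#N)c1` amounts to when one saddle point can be quoted as several correct numbers.

Two bonds have to be made, C1-C2 and O3-C6, and no drawn bond breaks outright. C1-S4 drops to a single bond, and C2-C6 drops to a single bond, while S4-O3 is drawn single on both sides. In `[CH2:1]=[S+:4][O-:3]`, C1 is double-bonded to S4, S4 carries the positive formal charge and O3 the negative one. In `C/[CH:2]=[CH:6]\c1cccc(C#N)c1`, C2 bears a methyl group and C6 an aryl ring with a cyano group. Joining C1 to C2 and O3 to C6 closes the five-membered ring of `C[C@H:2]1[CH2:1][S:4][O:3][C@H:6]1c1cccc(C#N)c1`, in which S4 stands between C1 and O3 and both formal charges are gone. As drawn, from left to right, this step is a 1,3-dipolar cycloaddition of a sulfine (a thiocarbonyl oxide) to an alkene. At the transition state the reacting atoms form a ring of five atoms, and the arrangement is endo, with methyl as the reference group.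

How high does that saddle point stand, and counted from which starting point? What happens to the number when the energy is taken at another level on the same structures, and what does a continuum solvent do to it?

Barriers are counted from the separated molecules; unless something else is named they are given in electronic energy, in the gas phase, at ωB97M-V/def2-TZVP//B3LYP-D3(BJ)/def2-SVP. Counted that way, the calculation gives a barrier in electronic energy above the separated molecules at ωB97M-V/def2-TZVP//B3LYP-D3(BJ)/def2-SVP in the gas phase that comes to 19.7 kcal/mol. Seen from the complex of the two partners, the same saddle point carries a barrier in electronic energy above the complex of the two partners at ωB97M-V/def2-TZVP//B3LYP-D3(BJ)/def2-SVP in the gas phase that comes to 25.7 kcal/mol. How far apart do the two zeros lie at the level of the geometries? Counted from the complex of the two partners the barrier in electronic energy at B3LYP-D3(BJ)/def2-SVP in the gas phase is 8.7 kcal/mol higher than counted from the separated molecules. Keep basis-set superposition in mind: with a double-zeta basis, partners that sit close use each other's basis functions, so the complex and the saddle point both come out a few kcal/mol too low relative to the separated molecules.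

Now the level of theory, with every structure left as it stands. Keeping the structures of the saddle point and of the minima on both sides as B3LYP-D3(BJ)/def2-SVP gave them, the barrier in electronic energy above the separated molecules in the gas phase is 7.9 kcal/mol at B3LYP-D3(BJ)/def2-SVP, 17.6 kcal/mol at B3LYP/6-31G(d), 19.1 kcal/mol at M06-2X/def2-TZVP, 21.4 kcal/mol at ωB97X-D/def2-TZVP and 19.7 kcal/mol at ωB97M-V/def2-TZVP. Each of these numbers can also be put as a shift from the level that made the structures. Set against B3LYP-D3(BJ)/def2-SVP, B3LYP/6-31G(d)//B3LYP-D3(BJ)/def2-SVP raises the barrier, counted from the separated molecules, by 9.7 kcal/mol, both in electronic energy in the gas phase. In the same way, set against B3LYP-D3(BJ)/def2-SVP, M06-2X/def2-TZVP//B3LYP-D3(BJ)/def2-SVP raises the barrier, counted from the separated molecules, by 11.2 kcal/mol, both in electronic energy in the gas phase. Likewise, set against B3LYP-D3(BJ)/def2-SVP, ωB97X-D/def2-TZVP//B3LYP-D3(BJ)/def2-SVP raises the barrier, counted from the separated molecules, by 13.5 kcal/mol, both in electronic energy in the gas phase.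

Last comes the medium: does a continuum of solvent move the barrier? Going from the gas phase to a conductor-like polarizable continuum model of acetonitrile at B3LYP-D3(BJ)/def2-SVP, in electronic energy, moves the barrier, counted from the separated molecules, by 0.6 kcal/mol, which counts as about the same. For the second model, going from the gas phase to the SMD (solvation model based on density) continuum model of acetonitrile at B3LYP-D3(BJ)/def2-SVP, in electronic energy, moves the barrier, counted from the separated molecules, by 0.0 kcal/mol, which counts as about the same. The other solvent comes next: going from the gas phase to a conductor-like polarizable continuum model of toluene at B3LYP-D3(BJ)/def2-SVP, in electronic energy, moves the barrier, counted from the separated molecules, by 0.4 kcal/mol, which counts as about the same. For its second model, going from the gas phase to the SMD (solvation model based on density) continuum model of toluene at B3LYP-D3(BJ)/def2-SVP, in electronic energy, moves the barrier, counted from the separated molecules, by 0.3 kcal/mol, which counts as about the same.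

Where does the step lead? The step has a reaction energy in electronic energy between the minima at the two ends of the path at ωB97M-V/def2-TZVP//B3LYP-D3(BJ)/def2-SVP in the gas phase that comes to -30.2 kcal/mol. It also has a reaction energy in electronic energy between the minima at the two ends of the path at B3LYP-D3(BJ)/def2-SVP in the gas phase that comes to -35.8 kcal/mol.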